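The forecaster pictured a bicyclic azo compound on seeing this step: `COC(OC)[C@@H]1C[C@H:8]2[CH:9]=[N:5][C@@H:1]1[N:3]=[N:2]2>>COC(OC)[C@@H]1C[CH:8]=[CH:9][N:5]=[CH:1]1.[N:2]#[N:3]`. As drawn, from left to right, this step is a retro-Diels-Alder loss of dinitrogen from the bicyclic adduct of an azine and an alkene.

What does the drawing hold? C8 and C1 are the two bridgeheads of the reactant, `COC(OC)[C@@H]1C[C@H:8]2[CH:9]=[N:5][C@@H:1]1[N:3]=[N:2]2`. Three bridges of two atoms each join them. One runs through the methylene carbon and the ring carbon that bears the dimethoxymethyl group. The second is the imine bridge of C9 and N5, and the third is the azo bridge of N2 and N3. C1 is bonded to both N3 and N5, whereas C8 is bonded to N2 and to two carbons. C8-N2 and N3-C1 break. The azo bridge leaves as `N#N`, and the six-membered ring `COC(OC)[C@H]1[CH:1]=[N:5][CH:9]=[CH:8]C1` remains. In that ring C8-C9 and C1-N5 are double bonds, and N5-C9 is a single bond.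

How high should the pass be? The forecaster reasoned that both carbon-nitrogen bonds would have to stretch before the triple bond and the new pi bonds could form. It expected the triple bond and the conjugated ring to make the step strongly downhill. It reasoned that the imine bridge should help because the developing ring would become conjugated. The forecaster judged that the barrier should lie somewhat under that of a saturated bicyclic azo compound.

Which bond should stretch more? The forecaster thought the two breaking bonds would differ. It reasoned that the lone pair on N5 should ease the stretching of N3-C1. It expected C8 to get no such help from the carbons beside it. The forecaster concluded that N3-C1 should be the longer of the two at the transition state.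

Where on the path should that transition state lie? The forecaster judged that a strongly downhill step with both bonds well stretched should have it in the middle of the path.

Now the calculation, and the energies of the step. The setting, unless another is named: electronic energy, ωB97M-V/def2-TZVP//B3LYP-D3(BJ)/def2-SVP, the gas phase, with a barrier measured from the reactant at its lowest located minimum. Across the whole step, the calculation gives a reaction energy of -33.1 kcal/mol between the separate, relaxed molecules of the two sides, in electronic energy at ωB97M-V/def2-TZVP//B3LYP-D3(BJ)/def2-SVP in the gas phase. The pass itself comes out as a barrier of 11.3 kcal/mol above the reactant at its lowest located minimum, in electronic energy at ωB97M-V/def2-TZVP//B3LYP-D3(BJ)/def2-SVP in the gas phase. The blind forecast of 38.0 kcal/mol for the barrier in electronic energy above the reactant at its lowest located minimum at ωB97M-V/def2-TZVP//B3LYP-D3(BJ)/def2-SVP in the gas phase lies 26.7 kcal/mol over the calculated value.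

How long are the two breaking bonds? On the side of C8, the path begins with a C8-N2 distance of 1.51 Å at the reactant end of the path and comes to a C8-N2 distance of 1.86 Å at the transition state. The forecast of 2.05 Å for C8-N2 is 0.19 Å longer than the calculated value. On the side of C1, it begins with an N3-C1 distance of 1.51 Å at the reactant end of the path and comes to an N3-C1 distance of 1.79 Å at the transition state. The forecast of 2.15 Å for N3-C1 is 0.36 Å longer than the calculated value. C8-N2 at the transition state, 1.86 Å, is longer than N3-C1, 1.79 Å. The forecast that N3-C1 would be the longer of the two does not hold.

What do the bonds and atoms look like at the saddle point? Charges are IAO charges and bond orders are Wiberg bond orders in the IAO basis, at B3LYP-D3(BJ)/def2-SVP. The bond order of C8-N2 at the transition state, 0.56, and that of N3-C1, 0.59, are about the same. The departing nitrogen pair shows a bond order of 2.33 for N2-N3 at the transition state. Inside the new ring stand a bond order of 1.26 for C8-C9, a bond order of 1.27 for C1-N5 and a bond order of 1.57 for N5-C9. The atoms of the breaking bonds come next. At C8 the path shows a charge of -0.08 e on C8 at the reactant end of the path and a charge of -0.11 e on C8 at the transition state. At N2 it shows a charge of -0.10 e on N2 at the reactant end of the path and a charge of -0.06 e on N2 at the transition state. At N3 the pair is a charge of -0.11 e on N3 at the reactant end of the path and a charge of -0.07 e on N3 at the transition state. At C1 the pair is a charge of 0.04 e on C1 at the reactant end of the path and a charge of 0.05 e on C1 at the transition state.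

Where on the path does the saddle point stand? The path has a single stage. C8-N2 has made 41% of its change in bond order at the transition state, and N3-C1 has made 37% of its change in bond order. The two breaking bonds have made 39% of their change in bond order on average. C8-N2 and N3-C1 are about equally far along at the transition state. The blind forecast that the transition state would be central does not hold: the transition state is early.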